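`O=[c:8]1[o:3][n:5][c:2](-[c:9]2cccc(C3CCC3)c2)[o:6]1`

Take nothing here on trust and start from the drawing. The reactant is a five-membered ring. C8 carries a carbonyl oxygen and is bonded to O3 and O6. N5 sits between O3 and C2. C2 bears the aryl carbon C9, and a cyclobutyl group sits further round that benzene ring. The reaction as drawn is `O=[c:8]1[o:3][n:5][c:2](-[c:9]2cccc(C3CCC3)c2)[o:6]1>>O=[C:8]=[O:3].c1cc(C2CCC2)c[c:9]([N:5]=[C:2]=[O:6])c1`. As drawn, from left to right, this step is a loss of carbon dioxide from a dioxazolone to an isocyanate (the Lossen type). The drawing fixes what must change. C9-N5 forms. C9-C2, N5-O3 and C8-O6 break.

What can be argued from this alone? The forecaster reasoned that the ring would have to open before the aryl group could shift. It reasoned that N5-O3 and C8-O6 would lengthen jointly as carbon dioxide started to leave. The forecaster reasoned that the aryl group would begin to move only once N5 had become electron-deficient. The forecaster expected C8-O6 to change clearly earlier than C9-N5. The forecaster pictured a path of two stages through a single saddle, with carbon dioxide leaving in the first and the aryl group shifting in the second. The transition state should sit about midway, since two ring bonds would be stretched while the aryl shift would have scarcely begun. The forecaster reasoned that a weak oxygen-nitrogen bond and a stable leaving molecule would ease the climb.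

Now the terms of the numbers. For the energies, energies are given in electronic energy at B3LYP-D3(BJ)/def2-SVP in the gas phase, unless something else is named, and a barrier is counted from the minimum at the reactant end of the path. For the bonds, by bond order is meant the Wiberg bond order in the IAO basis, by charge the IAO charge.

What do N5-O3 and C8-O6 look like on the climb? At 26% of the stretch of the path in which the bonds change the electronic energy at B3LYP-D3(BJ)/def2-SVP in the gas phase is 39.5 kcal/mol above the minimum at the reactant end of the path, with C9-N5 at 2.23 Å (bond order 0.09), C9-C2 at 1.51 Å (0.91), N5-O3 at 1.81 Å (0.55), C8-O6 at 1.95 Å (0.36). Where, then, is the transition state? The transition state lies at 35% of the stretch of the path in which the bonds change. The blind forecast that the transition state would be central holds: the four forming and breaking bonds have made 45% of their change in bond order at the transition state, on average: by that measure (under 40% early, over 60% late) it is central; where it lies on the way, in per cent of the stretch, is another measure. How do the two ring bonds compare with C9-N5 at that saddle? At the transition state, C8-O6 is further along than C9-N5, and N5-O3 is further along than C9-N5 at the transition state.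

How high is the saddle? The calculation gives a barrier of 45.1 kcal/mol in electronic energy above the minimum at the reactant end of the path at ωB97M-V/def2-TZVP//B3LYP-D3(BJ)/def2-SVP in the gas phase. The path's own figure is a barrier of 42.2 kcal/mol in electronic energy above the minimum at the reactant end of the path at B3LYP-D3(BJ)/def2-SVP in the gas phase. The blind forecast of 30.0 kcal/mol for the barrier in electronic energy above the minimum at the reactant end of the path at B3LYP-D3(BJ)/def2-SVP in the gas phase came out 12.2 kcal/mol too low.

Do the bonds change together or one after the other? The blind forecast that C8-O6 would change before C9-N5 along the path holds: along the path C9-N5 lags behind C8-O6. Where does each of those two bonds reach its midpoint? C8-O6 reaches half of its change at 19% of the stretch of the path in which the bonds change, and C9-N5 reaches half of its change at 59% of that stretch. And N5-O3, the other ring bond? Along the path C9-N5 lags behind N5-O3. And the shape of the path? The blind forecast that the path would run in two stages does not hold: the path runs in one stage.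

And C9, which must leave C2 for N5? At 98% of the stretch of the path in which the bonds change the electronic energy at B3LYP-D3(BJ)/def2-SVP in the gas phase is 16.4 kcal/mol below the minimum at the reactant end of the path, with C9-N5 at 1.45 Å (bond order 0.92), C9-C2 at 2.04 Å (0.09), N5-O3 at 2.74 Å (0.00), C8-O6 at 2.56 Å (0.01). At 98% of that stretch the path is not yet at its end: the energy there lies 29.6 kcal/mol above the minimum at the product end of the path. The computed step has a reaction energy in electronic energy between the minima at the two ends of the path at B3LYP-D3(BJ)/def2-SVP in the gas phase that comes to -46.0 kcal/mol.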